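Two reactants go on the page: `C[CH:7]=[CH2:8]` and `[H]/N=[CH:5]\[NH:1]N`. In the alkene, C7 carries the methyl group and one hydrogen, while C8 is a bare methylene end. In the other molecule, C5 carries one hydrogen and a double bond to an imine nitrogen, and its single bond goes to N1. N1 in turn carries one hydrogen and an amino group. In both channels C7-N1 forms and N1-C5 breaks. The two differ in what C5 receives.

Channel 1 is drawn as `C[CH:7]=[CH2:8].[H]/N=[CH:5]\[NH:1]N>>[H]/N=[CH:5]\[CH2:8][CH:7](C)[NH:1]N`. Here C8-C5 forms as well, and C7-C8 drops to a single bond. The reacting atoms C7, C8, C5 and N1 form a ring of four atoms at the saddle point. The product side is one molecule, in which C8 sits between C5 and C7, and C7 carries N1 and the methyl group.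

Channel 2 is drawn as `C=[CH:7]C.[H]/N=[CH:5]\[NH:1]N>>C=[C:7](C)[NH:1]N.N=[CH2:5]`, and the hydrogen on C7 will be called H7. Here H7-C5 forms and C7-H7 breaks. The reacting atoms C7, H7, C5 and N1 form a ring of four atoms at the saddle point too. The product side is two molecules, `C=[C:7](C)[NH:1]N` and `[CH2:5]=N`: C7 carries N1 in place of H7, and C5 sits in the small imine.

From the structures one would expect the two rings to behave differently. The forecaster reasoned that four heavy atoms at the corners would make a rigid ring with strict demands on overlap. It thought that a hydrogen at one corner could bridge C7 and C5 and would tolerate a distorted ring. It argued that the carbon-hydrogen bond at C7 and the poorer product pair should count against channel 2. The forecaster judged that the flexible hydrogen bridge would outweigh this. The forecaster expected that channel 2 would have the lower barrier, and it guessed a figure for the gap.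

The energies are the RGD1 data set's own, at B3LYP-D3/TZVP; the set assigned each saddle point to its reaction with a trained classifier and reports no path followed from any of them at a DFT level; bond orders and charges are ours, at B3LYP-D3(BJ)/def2-SVP on the data set's geometries. The level is B3LYP-D3/TZVP in the gas phase and the energies are given in electronic energy, unless something else is named; a barrier is counted from the separate reactants, each as the data set optimised it on its own. The blind forecast that channel 2 would have the lower barrier does not hold: the barrier in electronic energy at B3LYP-D3/TZVP in the gas phase (above the separate reactants, each as the data set optimised it on its own) on channel 1, 58.3 kcal/mol, is lower than that on channel 2, 87.1 kcal/mol.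

Side by side, channel 1 has the lower barrier of the two channels told here, and the barrier in electronic energy at B3LYP-D3/TZVP in the gas phase (above the separate reactants, each as the data set optimised it on its own) of channel 2 lies 28.8 kcal/mol above that of channel 1. On the size of that gap: the blind forecast of 6.0 kcal/mol for the gap by which channel 2 would lie below the other, both barriers taken in electronic energy at B3LYP-D3/TZVP in the gas phase (above the separate reactants, each as the data set optimised it on its own), came out 34.8 kcal/mol too large.

Next, the energy change of each whole step: the reaction energy in electronic energy at B3LYP-D3/TZVP in the gas phase (between the molecules of the two sides, each as the data set optimised it on its own) on channel 2, 11.6 kcal/mol, is higher than that on channel 1, -11.1 kcal/mol.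

Now the saddle points themselves, as a chemist would look at two drawings of the same ring size. The bond orders are of Wiberg's kind, in the IAO basis, at B3LYP-D3(BJ)/def2-SVP on the data set's geometries. The transition state is central in both channels.

Channel 1 has three bonds to watch: C8-C5 stands at 55% of its change in bond order at the transition state of channel 1, C7-N1 stands at 47% of its change in bond order, and N1-C5 stands at 31% of its change in bond order. Within that ring, C8-C5 is further along than N1-C5 at the transition state of channel 1. Across the ring, the three forming and breaking bonds have made 44% of their change in bond order on average at the transition state of channel 1.

Channel 2 has four bonds to watch. On the forming side, H7-C5 stands at 33% of its change in bond order at the transition state of channel 2, and C7-N1 stands at 76% of its change in bond order. On the breaking side, C7-H7 stands at 46% of its change in bond order, and N1-C5 stands at 39% of its change in bond order. Looking at the nitrogen end of this ring, C7-N1 is further along than N1-C5 at the transition state of channel 2. Across all four, the four forming and breaking bonds have made 49% of their change in bond order on average at the transition state of channel 2.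

On how even the changes are at the two saddle points: the synchronicity at the transition state of channel 1, 0.85, and that at the transition state of channel 2, 0.81, are about the same.

C7-N1 forms in both channels, and it is the one new bond that can be set directly beside itself. The share of its change in bond order that C7-N1 has made at the transition state of channel 1, 47%, is smaller than that at the transition state of channel 2, 76%.

Does the barrier go along with that share of C7-N1?

In this pair the lower barrier in electronic energy at B3LYP-D3/TZVP in the gas phase goes with the smaller share of its change in bond order that C7-N1 has made at the transition state.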